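`CCOC(=O)[C:5]#[N+:8][O-:2].CO[C:6]#[CH:3]`

I start with the bonds. Two bonds have to be made, C5-C3 and O2-C6, and the drawing shows none that has to be broken outright. The step as drawn is `CCOC(=O)[C:5]#[N+:8][O-:2].CO[C:6]#[CH:3]>>CCOC(=O)[c:5]1[n:8][o:2][c:6](OC)[cH:3]1`. The step drawn here, read from left to right, is a 1,3-dipolar cycloaddition of a nitrile oxide to an alkyne.

On the left stands `CCOC(=O)[C:5]#[N+:8][O-:2]`. Its carbon C5 carries the ester group and is joined by a triple bond to N8, which has a positive formal charge. N8 is bonded to O2, which has a negative formal charge. Beside it stands `[CH:3]#[C:6]OC`, with a triple bond between C3 and C6. C6 carries the methoxy group, and C3 carries the one hydrogen. On the right stands `CCOC(=O)[c:5]1[cH:3][c:6](OC)[o:2][n:8]1`, where a ring of five atoms runs C5, N8, O2, C6, C3 and back to C5. The ester group ends up on C5, next to N8, and the methoxy group ends up on C6, next to O2. C3 is bonded to both C5 and C6 and keeps its hydrogen. N8 stays bonded to both C5 and O2, and C3 stays bonded to C6, so the left molecule brings three ring atoms and the other brings two. Both outside groups are carried through as drawn.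

The drawing gives no energies, so those have to come from the calculation. Barriers are counted from the complex of the two partners; unless something else is named they are given in electronic energy, in the gas phase, at B3LYP-D3(BJ)/def2-SVP. By bond order is meant the Wiberg bond order in the IAO basis.

Take the two pairs that have to join, C5 with C3 and O2 with C6. The point at 1% of the stretch of the path in which the bonds change has an electronic energy at B3LYP-D3(BJ)/def2-SVP in the gas phase of 7.8 kcal/mol above the complex of the two partners, with 2.41 Å for C5-C3 (bond order 0.10), 3.09 Å for O2-C6 (0.04).

Where does the transition state lie? 15% of the stretch of the path in which the bonds change lies before the transition state. How high is the transition state? The calculation gives a barrier of 10.7 kcal/mol at B3LYP-D3(BJ)/def2-SVP in the gas phase, in electronic energy, above the complex of the two partners, beside a barrier of 15.4 kcal/mol at ωB97M-V/def2-TZVP//B3LYP-D3(BJ)/def2-SVP in the gas phase, in electronic energy, above the complex of the two partners. How far have the bond changes come at the transition state? Judged by how far the bond changes have come at the transition state, 16% on average (under 40% early, over 60% late), the transition state is early; the per cent of the stretch says where it lies on the way, which is another measure.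

Do C5-C3 and O2-C6 change together, or one after the other? Along the path C5-C3 changes before O2-C6. C5-C3 is half changed at 29% of the stretch of the path in which the bonds change, and O2-C6 is half changed at 70% of that stretch. The path has a single stage.

Now take C5-C3 and O2-C6 again. The point at 74% of the stretch of the path in which the bonds change has an electronic energy at B3LYP-D3(BJ)/def2-SVP in the gas phase of 41.1 kcal/mol below the complex of the two partners, with 1.47 Å for C5-C3 (bond order 1.08), 1.98 Å for O2-C6 (0.62). At 74% of that stretch the path is not yet at its end: the energy there lies 44.8 kcal/mol above the minimum at the product end of the path. The step has a -85.9 kcal/mol reaction energy at B3LYP-D3(BJ)/def2-SVP in the gas phase, in electronic energy, between the minima at the two ends of the path.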